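The path starts from the minimum of `COC(OC)[CH2:2][CH2:3][S@:6](C)=[O:1]`. In this chain S6 carries O1, a methyl group and C3. C3 is bonded to C2, and C2 carries H2, one further hydrogen and the carbon with the two methoxy groups. Across the whole step the drawing reads `COC(OC)[CH2:2][CH2:3][S@:6](C)=[O:1]>>COC(OC)[CH:2]=[CH2:3].C[S:6][OH:1]`. As drawn, from left to right, this step is a sulfoxide syn elimination.

Comparing the two sides of the drawing shows which atoms take part. On the right stand two molecules. One is `[CH2:3]=[CH:2]C(OC)OC`, in which C2 and C3 are joined by a double bond and the two methoxy groups stay on their carbon. The other is `C[S:6][OH:1]`, in which S6 keeps its methyl group and O1, and O1 now carries the former H2. Three bonds are drawn as changing: H2-O1 forms, whereas H2-C2 and C3-S6 break. H2 thus passes from C2 to O1, and the sulfur fragment parts from the carbon chain at C3. The carbon skeleton of the chain stays whole, and so does the link between S6 and O1, which drops from a double to a single bond.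

What follows is electronic energy at B3LYP-D3(BJ)/def2-SVP in the gas phase wherever nothing else is named, with each barrier counted from the minimum at the reactant end of the path. Further, by bond order is meant the Wiberg bond order in the IAO basis. The atoms to look at are H2, O1, C2, C3 and S6. 1% into the stretch of the path in which the bonds change, the electronic energy at B3LYP-D3(BJ)/def2-SVP in the gas phase stands at 4.1 kcal/mol above the minimum at the reactant end of the path; H2-O1 is 1.86 Å long (bond order 0.07), H2-C2 is 1.11 Å long (0.86), C3-S6 is 2.01 Å long (0.77).

Where does the transition state lie? The transition state lies at 41% of the stretch of the path in which the bonds change. How long are the three drawn bonds at the transition state? 41% into the stretch of the path in which the bonds change, the electronic energy at B3LYP-D3(BJ)/def2-SVP in the gas phase stands at 20.0 kcal/mol above the minimum at the reactant end of the path; H2-O1 is 1.25 Å long (bond order 0.44), H2-C2 is 1.36 Å long (0.44), C3-S6 is 2.39 Å long (0.44). The calculation places the climb to this saddle point at a 20.0 kcal/mol barrier in electronic energy above the minimum at the reactant end of the path at B3LYP-D3(BJ)/def2-SVP in the gas phase. Beside it stands a 31.6 kcal/mol barrier in electronic energy above the minimum at the reactant end of the path at ωB97M-V/def2-TZVP//B3LYP-D3(BJ)/def2-SVP in the gas phase.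

Do H2-C2 and H2-O1 change together or one after the other? Along the path H2-C2 and H2-O1 change together. Along the path the bonds change in one stage. How far have the bond changes come at the transition state? Judged by how far the bond changes have come at the transition state, 50% on average (under 40% early, over 60% late), the transition state is central; the per cent of the stretch says where it lies on the way, which is another measure. At which point of the stretch does each of the three drawn bonds reach the midpoint of its change? H2-O1 is half changed at 41% of the stretch of the path in which the bonds change, H2-C2 is half changed at 41% of that stretch, and C3-S6 is half changed at 42% of that stretch.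

On the far side of the saddle point, the atoms to look at are again H2 and O1, then C2, and then C3 and S6. 96% into the stretch of the path in which the bonds change, the electronic energy at B3LYP-D3(BJ)/def2-SVP in the gas phase stands at 7.0 kcal/mol above the minimum at the reactant end of the path; H2-O1 is 0.99 Å long (bond order 0.80), H2-C2 is 1.93 Å long (0.07), C3-S6 is 2.86 Å long (0.09).

The point at 96% of that stretch is not the path's end: its energy stands 4.1 kcal/mol above the minimum at the product end of the path. The step as a whole has a reaction energy of 2.9 kcal/mol in electronic energy between the minima at the two ends of the path at B3LYP-D3(BJ)/def2-SVP in the gas phase. A basis as small as def2-SVP describes oxidised sulfur poorly. B3LYP-D3(BJ)/def2-SVP puts this step's reaction energy too low: on the same geometries ωB97M-V/def2-TZVP gives +11.4 kcal/mol.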